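`C[C:8](=[CH2:1])[CH2:2][S@@:7](C)=[N:3]C(=O)C1OCCO1`

Let us look first at what sits on the reacting atoms, reading only the drawing. C8 carries a methyl group, a double bond to the methylene end C1 and a single bond to the methylene carbon C2. C2 is joined to S7, which carries a second methyl group and a double bond to N3. N3 carries a carbonyl group. That carbonyl carbon is joined to a five-membered ring with two oxygen atoms. Here is the whole step with its labels: `C[C:8](=[CH2:1])[CH2:2][S@@:7](C)=[N:3]C(=O)C1OCCO1>>C[C:8]([CH2:1][N:3](C(=O)C1OCCO1)[S:7]C)=[CH2:2]`.

As drawn, from left to right, this step is a [2,3] rearrangement of an allyl sulfilimine to an N-allyl sulfenamide.

Two drawn bonds are at stake here: C1-N3 forms and C2-S7 breaks. Alongside them, C1-C8 and S7-N3 drop to single bonds and C8-C2 rises to a double bond. S7 keeps its methyl group and N3 keeps its carbonyl group.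

What would one expect from these structures alone? The forecaster expected mild conditions to suffice for this step, and it expected a moderate barrier. The forecaster expected a strongly exothermic step, so the transition state should lie early. The forecaster reasoned that the geometry there should still resemble the reactant. The forecaster pictured C2-S7 as weak and long, and it expected the stretching of that bond to lead the motion. The forecaster reasoned that C1-N3 should be long and only partly formed at the saddle point, so bond breaking should run ahead of bond formation. The forecaster expected both changes to run within one continuous stage.

Now we turn to the calculation, and we fix our terms on the board: energies are given in electronic energy at B3LYP-D3(BJ)/def2-SVP in the gas phase and a barrier is counted from the minimum at the reactant end of the path, unless something else is named. For the bonds, bond orders are Wiberg bond orders in the IAO basis and charges are IAO charges.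

We keep our eyes on C1-N3 and C2-S7. 50% of the way along the stretch of the path in which the bonds change, the electronic energy at B3LYP-D3(BJ)/def2-SVP in the gas phase lies 11.6 kcal/mol above the minimum at the reactant end of the path; C1-N3 measures 2.35 Å (bond order 0.23), C2-S7 measures 2.51 Å (0.35).

Where on this stretch does the transition state stand? The transition state is reached at 55% of the stretch of the path in which the bonds change.

How far have C1-N3 and C2-S7 got at that saddle point? The blind forecast that the transition state would be early does not hold: the two forming and breaking bonds have made 47% of their change in bond order at the transition state, on average: by that measure (under 40% early, over 60% late) it is central; where it lies on the way, in per cent of the stretch, is another measure.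

Do the two bonds change together or one after the other? The blind forecast that C2-S7 would change before C1-N3 along the path holds: along the path C2-S7 changes before C1-N3. On the same stretch, C2-S7 reaches half of its change at 42% of the stretch of the path in which the bonds change, while C1-N3 reaches half of its change at 70% of that stretch. As for the shape of the whole event, the blind forecast that the path would run in one stage holds: along the path the bonds change in one stage.

How high is the pass? The calculation gives a barrier that comes to 23.9 kcal/mol above the minimum at the reactant end of the path, in electronic energy at ωB97M-V/def2-TZVP//B3LYP-D3(BJ)/def2-SVP in the gas phase. Beside it stands a barrier that comes to 11.7 kcal/mol above the minimum at the reactant end of the path, in electronic energy at B3LYP-D3(BJ)/def2-SVP in the gas phase. The blind forecast of 20.0 kcal/mol for the barrier in electronic energy above the minimum at the reactant end of the path at B3LYP-D3(BJ)/def2-SVP in the gas phase turned out 8.3 kcal/mol too high.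

We turn back to C1-N3 and C2-S7 once more. 98% of the way along the stretch of the path in which the bonds change, the electronic energy at B3LYP-D3(BJ)/def2-SVP in the gas phase lies 5.9 kcal/mol below the minimum at the reactant end of the path; C1-N3 measures 1.55 Å (bond order 0.90), C2-S7 measures 2.89 Å (0.03). The point at 98% of that stretch is not the path's end: its energy stands 17.5 kcal/mol above the minimum at the product end of the path. The step has a -23.4 kcal/mol reaction energy between the minima at the two ends of the path, in electronic energy at B3LYP-D3(BJ)/def2-SVP in the gas phase. A basis as small as def2-SVP describes oxidised sulfur poorly. B3LYP-D3(BJ)/def2-SVP puts this step's reaction energy too low: on the same geometries ωB97M-V/def2-TZVP gives -15.9 kcal/mol.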